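`C1SC[C@@H](C(OC)OC)N1C([C@H:2]1[N:5]([C:3](=[O:7])[CH2:1][CH:6]2Cc3c(C2)cccc3)[CH2:4]SC1)=O`

Beside C3-N5 we have, on the nitrogen end, C4, a ring methylene bonded to sulfur, and C2, a ring carbon carrying another amide carbonyl; on the carbon end we have O7 and C1, a methylene leading to C6 of an indane. We put the whole molecule on the board: `C1SC[C@@H](C(OC)OC)N1C([C@H:2]1[N:5]([C:3](=[O:7])[CH2:1][CH:6]2Cc3c(C2)cccc3)[CH2:4]SC1)=O`. Both C4 and C2 belong to the thiazolidine ring that holds N5, and beyond the amide carbonyl on C2 lies another thiazolidine, which carries a dimethyl acetal. No bond forms or breaks: this is a rotation around the carbon-nitrogen bond of a tertiary amide. O7 and C1 swing together around the axis while the ring stays whole. The source of both energies and geometries is OrbMol v2, a neural network potential. What does the drawing leave open? Which ring carbon keeps company with O7 at each end of the motion, and where do C4 and C2 stand at the top of the climb? How far does C3-N5 stretch, and what do the other bonds at C3 do? Does N5 keep its shape, and does the indane arm ride along?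

We take the faces of the amide first. The side of O7 is held by C4 before the turn and by C2 after the turn. At the saddle point C4 and C2 straddle the carbonyl plane and lean toward O7. The dihedral angle O7-C3-N5-C4 moves from about 10° before the turn to 65° in the transition state and to about -165° after the turn. The torsion angle O7-C3-N5-C2 is about 165° before the turn, -59° in the transition structure and about -10° after the turn. Now we read the bonds at C3. C3-N5 runs from 1.37 Å before the turn to 1.45 Å at the saddle and to 1.37 Å after the turn. C3-O7 passes from 1.22 Å through 1.20 Å at the saddle to 1.22 Å. At the transition state C3-C1 stands at 1.50 Å; it is 1.52 Å before the turn and 1.51 Å after the turn. We look at the nitrogen next. The total of the bond angles around N5 is 355° before the turn, about 335° in the transition state and 357° after the turn. The group joined through C3-C1 turns as well: the torsion angle N5-C3-C1-C6 is about -175° before the turn, 67° at the transition state and about 80° after the turn. OrbMol v2 was fitted to ωB97M-V with def2-TZVPD. With the shapes on the board, we move to the energies. The zero is the starting form, in gas-phase electronic energy. The turn takes a climb of 17.6 kcal/mol to the saddle point. The path started from one starting conformer. End minus start comes to 0.5 kcal/mol, and the two count as level. Only one of the two ways over the top was followed.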